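How high is the barrier for `CC[c:5]1[n:3][n:4](C)[c:1](=O)[o:8]1>>CC[C:5]#[N+:3][N-:4]C.O=[C:1]=[O:8]`, and what does its transition state look like?

The forecaster pictured this ring falling apart into a high-energy dipole and a very stable carbon dioxide molecule.

As drawn, from left to right, this step is a loss of carbon dioxide from a 1,3,4-oxadiazol-2(3H)-one to a nitrile imine.

Let us read the drawing slowly, because everything else grows from it. The ring has five atoms, in the order C1, N4, N3, C5, O8. C1 carries the carbonyl oxygen, N4 carries the methyl group and C5 carries the ethyl group. Two ring bonds break, C5-O8 and N4-C1. On the product side, C5 and N3 are joined by a triple bond. N3 bears a positive formal charge there and N4 a negative one. C1 and O8 are joined by one of the two carbon-oxygen double bonds of carbon dioxide.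

Now follow the forecast through, one thought at a time. The forecaster reasoned that breaking the ring would give up the stabilization of the ring. It thought that the release of carbon dioxide would only partly repay this cost. The forecaster concluded that the step would be clearly endothermic. It inferred a height for the barrier from that cost. The forecaster argued that uphill products would place the transition state on the late side. It expected a structure that would look like the separating fragments.

The forecaster judged the two breaking bonds one against the other. It expected C5-O8 to be the more advanced bond. It reasoned that the oxygen could depart as the carbon dioxide fragment began to linearize. It thought that lone-pair donation from N4 into the carbonyl would strengthen the amide-type N4-C1 bond and that this bond would lag. It guessed one length for each bond at the saddle point, with C5-O8 the longer of the two.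

Now we can set those expectations beside the calculation, starting with the energy. Energies are given in electronic energy at B3LYP-D3(BJ)/def2-TZVP//B3LYP-D3(BJ)/def2-SVP in the gas phase, unless something else is named, and a barrier is counted from the minimum at the reactant end of the path. Getting from the ring to the saddle point costs a barrier of 51.5 kcal/mol in electronic energy above the minimum at the reactant end of the path at B3LYP-D3(BJ)/def2-TZVP//B3LYP-D3(BJ)/def2-SVP in the gas phase. The blind forecast of 40.0 kcal/mol for the barrier in electronic energy above the minimum at the reactant end of the path at B3LYP-D3(BJ)/def2-TZVP//B3LYP-D3(BJ)/def2-SVP in the gas phase lies 11.5 kcal/mol under the calculated value. For the complete step, the calculation has a 38.3 kcal/mol reaction energy in electronic energy between the minima at the two ends of the path at B3LYP-D3(BJ)/def2-TZVP//B3LYP-D3(BJ)/def2-SVP in the gas phase.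

Next comes the geometry of that saddle point. The optimised structure has a single imaginary frequency of 210i cm-1, and the path has a single stage. Take the ring in its starting geometry, with a C5-O8 distance of 1.36 Å at the reactant end of the path. The saddle structure then has a C5-O8 distance of 2.52 Å at the transition state. The forecast of 2.05 Å for C5-O8 is 0.47 Å shorter than the calculated value. Its partner starts from an N4-C1 distance of 1.37 Å at the reactant end of the path and arrives at an N4-C1 distance of 1.67 Å at the transition state. The forecast of 1.85 Å for N4-C1 is 0.18 Å longer than the calculated value.

To say how much bond is left in each place, we need some bookkeeping. Charges are IAO charges and bond orders are Wiberg bond orders in the IAO basis, at B3LYP-D3(BJ)/def2-SVP. What remains of the two breaking bonds is C5-O8 with a bond order of 0.10 at the transition state and N4-C1 with a bond order of 0.61. The bonds that stay inside the fragments show C5-N3 with a bond order of 2.26, C1-O8 with a bond order of 1.59 and N3-N4 with a bond order of 1.27. On the ring oxygen the calculation has O8 with a charge of -0.31 e at the reactant end of the path and O8 with a charge of -0.53 e at the transition state. On the carbon across that breaking bond it has C5 with a charge of 0.31 e at the reactant end of the path and C5 with a charge of 0.20 e at the transition state.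

Now look at the motion over the saddle point. Of the stretching of the two breaking bonds in the imaginary mode, C5-O8 makes up 77%. C5-O8 has made 91% of its change in bond order at the transition state, and N4-C1 has made 49% of its change in bond order. Along the path N4-C1 lags behind C5-O8. Measured over the pair, the step has a synchronicity of 0.70 at the transition state. The two breaking bonds have made 70% of their change in bond order on average at the transition state. That leaves the position of the transition state on the path, and here the blind forecast that the transition state would be late holds: the transition state is late. With the geometries unchanged, a better level, ωB97M-V/def2-TZVP, gives this step a barrier of 59.7 kcal/mol. ωB97M-V/def2-TZVP also gives this step a reaction energy of +49.3 kcal/mol, though it may overshoot there.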